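`CC(N)[NH:5][C:2](=O)O.C=[CH:7]C`

The forecaster's first thought was that the vinylic H7-C7 bond of propene would have to add across the N5-C2 bond of the carbamic acid without any helper to carry the proton. The reactants are `CC(N)[NH:5][C:2](=O)O` and `C=[CH:7]C`, and the products are `C=[C:7](C)[C:2](=O)O` and `CC(N)[NH2:5]`. Between the drawn structures C2-C7 forms and N5-H7 forms, while H7-C7 breaks and N5-C2 breaks. The reacting atoms form a ring of four atoms at the transition state.

The forecaster reasoned that so small a ring of reacting atoms would be costly to build. It reasoned that the vinylic bond to hydrogen should be hard to break and that its hydrogen would not be given up readily as a proton. The forecaster argued that the bond from nitrogen to the carboxyl carbon would give up its amide-type stabilisation when the nitrogen takes on H7. The forecaster thought that some relief could come from the alkene attacking the carboxyl carbon, and that weak contacts of the neighbouring amino and hydroxyl groups might help as well. A very high barrier was expected all the same. The forecaster judged that the two sides should lie close in energy, so that the transition state would not be skewed strongly toward either side. The hydrogen was expected to sit between C7 and N5, with its bond to carbon clearly stretched. The forecaster pictured C2 as close to tetrahedral, and it reasoned that N5-C2 should be noticeably lengthened but only partly broken. From these two pictures the forecaster concluded that the transition state would be central.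

The energies are electronic energies at B3LYP-D3/TZVP in the gas phase, each side as the set optimised it, each molecule on its own: the energies and the saddle point come from the RGD1 data set, which assigned the saddle point to this reaction with a trained classifier and reports no path followed from it at a DFT level. Ours are the bond orders (Wiberg, IAO basis) and the IAO charges, at B3LYP-D3(BJ)/def2-SVP on the set's geometries.

The geometry of the four-atom ring comes before the energies. For the bond from carbon to the transferred hydrogen, the optimised saddle point has H7-C7 at 1.52 Å at the transition state. On this distance, the forecast of 1.45 Å for H7-C7 was 0.07 Å too short, which counts as a hit. The same hydrogen is found with N5-H7 at 1.20 Å. The heavy-atom bond that breaks appears in the same structure as N5-C2 at 1.55 Å. The forecast of 1.65 Å for N5-C2 was 0.10 Å too long, which counts as a hit. Its counterpart, the new carbon-carbon contact, is C2-C7 at 2.14 Å.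

The bond orders describe the same picture in another currency. For the two bonds to H7, H7-C7 has made 69% of its change in bond order, and N5-H7 has made 55% of its change in bond order. For the two bonds to C2, C2-C7 has made 34% of its change in bond order, and N5-C2 has made 32% of its change in bond order. Between the two pairs, at the transition state, N5-C2 is less advanced than H7-C7, and N5-H7 is further along than C2-C7 at the transition state. Over the whole ring, the four forming and breaking bonds have made 48% of their change in bond order on average at the transition state. As to where the saddle point stands between the two sides, the blind forecast that the transition state would be central holds: the saddle point is central.

The energies remain. The exchange of bonds comes with a reaction energy of 9.1 kcal/mol. At this level, for the separate molecules, that is further uphill than the forecaster's guess that the two sides would lie close in energy. The back reaction meets a reverse barrier of 68.3 kcal/mol above the separate products. In the forward direction the calculation finds a 77.4 kcal/mol barrier above the separate reactants. Concerning this height, the blind forecast of 78.0 kcal/mol for the barrier was 0.6 kcal/mol too high, which counts as a hit.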